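`C/[N+:9]([O-:4])=[CH:5]/c1ccc(F)cc1.C/[CH:1]=[CH:6]/[N+](=O)[O-]`

Two bonds have to be made here: C5-C1 forms and O4-C6 forms. Nothing in the drawn structures is broken outright. The price is paid in bond order instead: C5-N9 drops to a single bond, and C1-C6 drops to a single bond as well.

The partners are `C/[N+:9]([O-:4])=[CH:5]/c1ccc(F)cc1` and `C/[CH:1]=[CH:6]/[N+](=O)[O-]`. In the nitrone, C5 carries the fluorophenyl ring and is doubly bonded to N9, which holds a methyl group and the negatively charged O4. In the nitroalkene, C1 carries a methyl group and C6 carries the nitro group. C5 goes to the methyl-bearing carbon and O4 goes to the nitro-bearing carbon, so a ring of five atoms closes: N9, O4, C6, C1 and C5. The product is `C[N:9]1[O:4][C@@H:6]([N+](=O)[O-])[C@H:1](C)[C@H:5]1c1ccc(F)cc1`, with the nitro group on the carbon next to the ring oxygen. The transition state has the same ring of five reacting atoms, and the calculation describes it as exo.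

Reading this as somebody who wants to know what the molecules go through, I have a handful of plain questions. Does the ring close in one go, or is there a stop on the way? Where along the path does the top of the hill sit? How high is it? And what do the two new bonds look like near the beginning and near the end of the stretch in which the bonding changes?

Two conventions are needed to read what comes next. On the bonding side, bond orders are Wiberg bond orders in the IAO basis. On the energy side, energies are given in electronic energy at B3LYP-D3(BJ)/def2-SVP in the gas phase, unless something else is named, and a barrier is counted from the complex of the two partners.

On the question of a stop on the way, the calculation finds that the path runs in one stage.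

Now to the reactant end, where the thing to look at is the pair of gaps between the atoms that are to be joined. The calculation gives a point there: 4% into the stretch of the path in which the bonds change, the electronic energy at B3LYP-D3(BJ)/def2-SVP in the gas phase stands at 8.0 kcal/mol above the complex of the two partners; C5-C1 is 2.68 Å long (bond order 0.06), O4-C6 is 2.50 Å long (0.06).

Next comes the top. As for its place, the transition state comes at 50% of the stretch of the path in which the bonds change. In terms of bonding, judged by how far the bond changes have come, the transition state is central. For its height the calculation gives a 21.0 kcal/mol barrier in electronic energy above the complex of the two partners at B3LYP-D3(BJ)/def2-SVP in the gas phase. With the second method on the same geometries, it gives a 25.0 kcal/mol barrier in electronic energy above the complex of the two partners at M06-2X/def2-TZVP//B3LYP-D3(BJ)/def2-SVP in the gas phase.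

How do the two new bonds come along relative to the path as a whole? For the carbon-carbon bond, C5-C1 reaches half of its change at 50% of the stretch of the path in which the bonds change. For the oxygen-carbon bond, O4-C6 reaches half of its change at 62% of that stretch.

What remains is the product end. There the thing to look at is whether the two contacts have the lengths and bond orders of ordinary ring bonds, and where the energy stands relative to the starting complex. The calculation has a point close to the end of the stretch: 98% into the stretch of the path in which the bonds change, the electronic energy at B3LYP-D3(BJ)/def2-SVP in the gas phase stands at -6.0 kcal/mol above the complex of the two partners; C5-C1 is 1.58 Å long (bond order 0.93), O4-C6 is 1.46 Å long (0.94).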